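In `C[C:3](C)=[S+:5][O-:9]` two methyl groups sit on C3, which is double-bonded to S5; S5 carries the formal positive charge and O9 the formal negative one. In `C1COC([C:4]#[CH:6])O1` C6 bears a hydrogen and C4 bears the cyclic acetal group. The whole step is drawn as `C[C:3](C)=[S+:5][O-:9].C1COC([C:4]#[CH:6])O1>>C[C:3]1(C)[S:5][O:9][C:4](C2OCCO2)=[CH:6]1`.

The step drawn here, read from left to right, is a 1,3-dipolar cycloaddition of a sulfine (a thiocarbonyl oxide) to an alkyne.

What does the drawing commit us to? C3-C6 forms and O9-C4 forms, and the new ring runs through C3, S5, O9, C4 and C6. C3-S5 drops to a single bond, and C6-C4 goes from a drawn triple bond to a drawn double bond.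

What should the climb cost? The forecaster reasoned that sulfines are moderately reactive partners. It reasoned that the two methyl groups on C3 must bend out of the plane as that carbon turns tetrahedral. It thought alkynes poorer partners than comparable alkenes because their pi system is less polarizable. And what should the step release? The forecaster reasoned that two new single bonds replace one pi bond of the alkyne and the carbon-sulfur pi bond. It thought the remaining sulfur-oxygen single bond no great penalty. The forecaster expected a clearly exothermic step.

Before any height means anything, its terms must be fixed: energies are given in electronic energy at ωB97M-V/def2-TZVP//B3LYP-D3(BJ)/def2-SVP in the gas phase, unless something else is named, and a barrier is counted from the complex of the two partners. So how high is the saddle point? The calculation assigns the step a barrier of 27.9 kcal/mol in electronic energy above the complex of the two partners at ωB97M-V/def2-TZVP//B3LYP-D3(BJ)/def2-SVP in the gas phase. The blind forecast of 22.0 kcal/mol for the barrier in electronic energy above the complex of the two partners at ωB97M-V/def2-TZVP//B3LYP-D3(BJ)/def2-SVP in the gas phase was 5.9 kcal/mol too low.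

Is that the quantity a rate needs? With zero-point energy the step shows a barrier of 28.1 kcal/mol in electronic energy with zero-point energy above the complex of the two partners at ωB97M-V/def2-TZVP//B3LYP-D3(BJ)/def2-SVP in the gas phase. Enthalpy gives a barrier of 27.0 kcal/mol in enthalpy above the complex of the two partners at ωB97M-V/def2-TZVP//B3LYP-D3(BJ)/def2-SVP in the gas phase. The activation quantity that enters a rate constant is the gap between the saddle point and the minimum below it with thermal and entropy terms included. The harmonic treatment yields a barrier of 30.9 kcal/mol in free energy (harmonic, 1 atm) above the complex of the two partners at ωB97M-V/def2-TZVP//B3LYP-D3(BJ)/def2-SVP in the gas phase. Does the standard state matter? The harmonic treatment at the other standard state yields a barrier of 30.9 kcal/mol in free energy (harmonic, 1 M) above the complex of the two partners at ωB97M-V/def2-TZVP//B3LYP-D3(BJ)/def2-SVP in the gas phase. What of the low modes? Their treatment after Grimme yields a barrier of 29.7 kcal/mol in free energy (low modes after Grimme, 1 atm) above the complex of the two partners at ωB97M-V/def2-TZVP//B3LYP-D3(BJ)/def2-SVP in the gas phase. At the other standard state that treatment yields a barrier of 29.7 kcal/mol in free energy (low modes after Grimme, 1 M) above the complex of the two partners at ωB97M-V/def2-TZVP//B3LYP-D3(BJ)/def2-SVP in the gas phase.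

How far does the figure depend on the method? The barrier in electronic energy above the complex of the two partners in the gas phase, always with the saddle point and the minima on both sides as optimised at B3LYP-D3(BJ)/def2-SVP, comes to 22.0 kcal/mol at B3LYP-D3(BJ)/def2-SVP, 28.1 kcal/mol at M06-2X/def2-TZVP, 20.7 kcal/mol at PBE0-D3(BJ)/def2-SVP, 30.3 kcal/mol at ωB97X-D/def2-TZVP and 27.9 kcal/mol at ωB97M-V/def2-TZVP. What does each level do to the figure from the geometry's own functional? Going from B3LYP-D3(BJ)/def2-SVP to M06-2X/def2-TZVP//B3LYP-D3(BJ)/def2-SVP, in electronic energy in the gas phase, raises the barrier, counted from the complex of the two partners, by 6.1 kcal/mol. Likewise, going from B3LYP-D3(BJ)/def2-SVP to PBE0-D3(BJ)/def2-SVP//B3LYP-D3(BJ)/def2-SVP, in electronic energy in the gas phase, lowers the barrier, counted from the complex of the two partners, by 1.3 kcal/mol. And going from B3LYP-D3(BJ)/def2-SVP to ωB97X-D/def2-TZVP//B3LYP-D3(BJ)/def2-SVP, in electronic energy in the gas phase, raises the barrier, counted from the complex of the two partners, by 8.3 kcal/mol.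

Does a continuum medium disturb it? For acetonitrile, going from the gas phase to a conductor-like polarizable continuum model of acetonitrile at B3LYP-D3(BJ)/def2-SVP, in electronic energy, moves the barrier, counted from the complex of the two partners, by 0.1 kcal/mol, which counts as about the same, and going from the gas phase to the SMD (solvation model based on density) continuum model of acetonitrile at B3LYP-D3(BJ)/def2-SVP, in electronic energy, moves the barrier, counted from the complex of the two partners, by 0.3 kcal/mol, which counts as about the same. For toluene, going from the gas phase to a conductor-like polarizable continuum model of toluene at B3LYP-D3(BJ)/def2-SVP, in electronic energy, moves the barrier, counted from the complex of the two partners, by 0.1 kcal/mol, which counts as about the same, and going from the gas phase to the SMD (solvation model based on density) continuum model of toluene at B3LYP-D3(BJ)/def2-SVP, in electronic energy, moves the barrier, counted from the complex of the two partners, by 0.2 kcal/mol, which counts as about the same.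

Where does the path end? The step has a -53.6 kcal/mol reaction energy in electronic energy between the minima at the two ends of the path at B3LYP-D3(BJ)/def2-SVP in the gas phase. The step shows a -45.7 kcal/mol reaction energy in electronic energy between the minima at the two ends of the path at ωB97M-V/def2-TZVP//B3LYP-D3(BJ)/def2-SVP in the gas phase. The blind forecast of -35.0 kcal/mol for the reaction energy in electronic energy between the minima at the two ends of the path at ωB97M-V/def2-TZVP//B3LYP-D3(BJ)/def2-SVP in the gas phase was 10.7 kcal/mol too high.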